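`[F:6][C:4][F:5].CC(C)(c1cccc(F)c1)[C:1]#[CH:3]`

Which bonds have to be made and broken among C4, C3 and C1 in `[F:6][C:4][F:5].CC(C)(c1cccc(F)c1)[C:1]#[CH:3]>>CC(C)(c1cccc(F)c1)[C:1]1=[CH:3][C@@:4]1([F:6])[F:5]`?

The step drawn here, read from left to right, is an addition of a singlet carbene to an alkyne (a cyclopropene forms).

Two bonds form, C4-C3 and C4-C1, and none breaks as drawn. Both new bonds end at C4, the carbon of the carbene, and they start from the two neighbouring carbons of the alkyne. C3-C1, the triple bond of that alkyne, drops to a double bond.

The carbene is difluorocarbene. Its C4 is a neutral carbon with two bonds, one to F5 and one to F6, and it bears no hydrogen. In the product the same carbon has four bonds: those to F5 and F6, and the new ones to C3 and C1.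

The alkyne is terminal. C3 is its end carbon and bears one hydrogen. C1 is its inner carbon and bears a substituent, whose attached carbon carries two methyl groups and a benzene ring. That ring has one fluorine of its own, meta to the point of attachment, and this fluorine is a different atom from F5 and F6.

Every atom of both reactants stands in the product. The product is a cyclopropene, and its three-membered ring consists of C1, C3 and C4. C4 is the saturated member of that ring, and C1 and C3 are its two alkene carbons.

The zero of every barrier is the separated molecules; no structure was relaxed in a solvent model: each such model acts on the gas-phase geometries as they are; one level serves throughout, B3LYP-D3(BJ)/def2-SVP, and the energies are electronic. From the gas phase to a conductor-like polarizable continuum model of toluene this step's barrier goes from 5.7 kcal/mol to 6.4 kcal/mol; that makes a shift of +0.7 kcal/mol. With 101 steps of this class counted, the median of the shifts is +0.7 kcal/mol, and +0.5 kcal/mol to +1.0 kcal/mol is the span of eight in ten; this step is one of the counted; it lies within that span. With a further step of the class in view, to get the barrier in the conductor-like model of toluene, add 0.7 kcal/mol to the one in the gas phase; the margin on that is 0.3 kcal/mol, the span's greatest distance from the median; the margin tells how well the one medium's barrier can stand in for the other's, nothing on the continuum model's accuracy. Put to this step, the rule gives 5.7 kcal/mol plus 0.7 kcal/mol, or 6.4 kcal/mol: to the tenth the barrier computed in the conductor-like model of toluene; with nothing added the gap would be 0.7 kcal/mol.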